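`Fc1cccc([C:4]#[N+:2][O-:1])c1.C1[CH:9]=[CH:3]1`

At one reacting end, C4 bears a phenyl ring with a fluorine meta to C4; at the other, C3 and C9 each bear one hydrogen and both are bonded to a single methylene carbon: `Fc1cccc([C:4]#[N+:2][O-:1])c1.C1[CH:9]=[CH:3]1>>Fc1cccc([C:4]2=[N:2][O:1][C@@H:3]3C[C@H:9]23)c1`. The step drawn here, read from left to right, is a 1,3-dipolar cycloaddition of a nitrile oxide to an alkene. The nitrile oxide `[O-:1][N+:2]#[C:4]c1cccc(F)c1` has C4 triply bonded to N2; N2 carries a formal positive charge, and O1, bonded to N2, carries a formal negative charge. The alkene `[CH:3]1=[CH:9]C1` is cyclopropene, a three-membered carbon ring whose one double bond is C9-C3. In the product `Fc1cccc([C:4]2=[N:2][O:1][C@@H:3]3C[C@H:9]23)c1`, two new bonds form, C4-C9 and O1-C3. C4-N2 is drawn there as a double bond, and C9-C3 drops to a single bond. Neither formal charge remains. The product contains a ring of five atoms, O1, N2, C4, C9 and C3, which shares C9-C3 with a three-membered ring. C3 and C9 are drawn as stereocentres in the product, each with one hydrogen. A solvent model enters by single points alone, on the geometries optimised in the gas phase; one level serves throughout, B3LYP-D3(BJ)/def2-SVP, and the energies are electronic; the zero of every barrier is the separated molecules. This step has a barrier of 5.3 kcal/mol in the gas phase and one of 6.0 kcal/mol in a conductor-like polarizable continuum model of toluene: the change of medium shifts the barrier by +0.7 kcal/mol. In the class as counted, 1,540 steps, the barrier shifts by a median of +0.9 kcal/mol, in eight of ten steps by +0.5 kcal/mol to +1.5 kcal/mol; this step belongs to those counted and lies within that span. If a further step of this class is in question, add 0.9 kcal/mol to its barrier in the gas phase to estimate the one in the conductor-like model of toluene, the margin being 0.6 kcal/mol, the span's greatest distance from the median; the margin tells how well the one medium's barrier can stand in for the other's, nothing on the continuum model's accuracy; with 0.6 kcal/mol of margin on 0.9 kcal/mol, eight cases of ten share the sign of the shift, while its size runs from +0.5 kcal/mol to +1.5 kcal/mol. Worked through for this step, 5.3 kcal/mol plus 0.9 kcal/mol equals 6.2 kcal/mol, while the conductor-like model of toluene gives 6.0 kcal/mol, and that leaves 0.2 kcal/mol, inside the margin; had nothing been added, 0.7 kcal/mol would lie between the two.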